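The forecaster could see the two drawn structures, the list of bonds that change, and the name of the method; no energy, length or bond order of the calculation was open to it. The reactant `C[N:7]([CH2:6][CH:9]=[CH2:3])[C:5](C(F)(F)C(F)(F)F)=[CH2:1]` carries on N7 a methyl group, an allyl chain made of C6, C9 and C3, and the carbon C5, which bears the pentafluoroethyl group and the methylene end C1. The product `C/[N:7]=[C:5](/C(F)(F)C(F)(F)F)[CH2:1][CH2:3][CH:9]=[CH2:6]` has the same atoms joined in another way. C1-C3 forms and N7-C6 breaks. C5-N7 rises to a double bond, and C1-C5 drops to a single bond. C6-C9 rises to a double bond, and C9-C3 drops to a single bond. The six atoms N7, C6, C9, C3, C1 and C5 close a ring at the saddle point, and its shape is a chair.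

From these structures the forecaster reasoned that nitrogen should push electron density toward C1 and so make that carbon ready to attack C3. It expected this push to keep the barrier under that of an all-carbon relative. The forecaster thought that the pentafluoroethyl group would weaken the push and should add something to the barrier. For the lengths, the forecaster argued that a bond from carbon to nitrogen should be shorter and somewhat weaker than one between two carbons. It therefore expected the breaking bond to stand at a shorter distance than the forming bond at the saddle point. The forecaster judged that the change from enamine to imine would release energy, and it expected a central transition state.

The geometry comes next. In the optimised structures the breaking bond starts as N7-C6 measuring 1.47 Å at the reactant end of the path, and the forming bond ends as C1-C3 measuring 1.55 Å at the product end of the path. The saddle point lies between these ends, and there the calculation finds C1-C3 measuring 2.20 Å at the transition state. The forecast of 2.25 Å for C1-C3 came out 0.05 Å too long, which counts as a hit. Across the ring stands N7-C6 measuring 2.00 Å. On this second distance, the forecast of 1.97 Å for N7-C6 came out 0.03 Å too short, which counts as a hit.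

How far have the bonds changed at that point? For what comes now, bond orders are Wiberg bond orders in the IAO basis and charges are IAO charges, at B3LYP-D3(BJ)/def2-SVP. The two sigma bonds appear as C1-C3 with a bond order of 0.40 at the transition state and N7-C6 with a bond order of 0.46. The four remaining bonds of the ring divide into two pairs: C5-N7 with a bond order of 1.39 and C6-C9 with a bond order of 1.40 make up one pair. The other pair is C1-C5 with a bond order of 1.44 and C9-C3 with a bond order of 1.49. Counted as progress, C1-C3 has covered 41% of the way to its product bond order, and N7-C6 has covered 52% of the way to its product bond order. On average the two forming and breaking bonds stand at 46% of their change in bond order. The computed measure for all six bonds is a synchronicity of 0.88 at the transition state, and the path runs in one stage. As to the place of the saddle point on the path, the blind forecast that the transition state would be central holds: the saddle point is central.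

The energies remain. Their convention is this: the level is PBE0-D3(BJ)/def2-TZVP//B3LYP-D3(BJ)/def2-SVP in the gas phase and the energies are given in electronic energy, unless something else is named; a barrier is counted from the reactant at its lowest located minimum. The two sides of the step are separated by a reaction energy in electronic energy between the separate, relaxed molecules of the two sides at PBE0-D3(BJ)/def2-TZVP//B3LYP-D3(BJ)/def2-SVP in the gas phase that comes to -8.0 kcal/mol. A continuum was also tried: going from the gas phase to the SMD (solvation model based on density) continuum model of acetonitrile at B3LYP-D3(BJ)/def2-SVP, in electronic energy, lowers the barrier, counted from the reactant at its lowest located minimum, by 1.5 kcal/mol. With another functional on the same geometry the calculation has a barrier in electronic energy above the reactant at its lowest located minimum at M06-2X/def2-TZVP//B3LYP-D3(BJ)/def2-SVP in the gas phase that comes to 36.1 kcal/mol. The reference method yields a barrier in electronic energy above the reactant at its lowest located minimum at PBE0-D3(BJ)/def2-TZVP//B3LYP-D3(BJ)/def2-SVP in the gas phase that comes to 33.3 kcal/mol. The blind forecast of 27.0 kcal/mol for the barrier in electronic energy above the reactant at its lowest located minimum at PBE0-D3(BJ)/def2-TZVP//B3LYP-D3(BJ)/def2-SVP in the gas phase came out 6.3 kcal/mol too low.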